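How do the two rings of this nitro compound close, and how high is the barrier on the way?

Take it one step at a time, and begin with the drawing: `O=[N+]([O-])/[CH:3]=[CH:8]/[CH:5]=[CH:4]/CCCC[CH:9]=[CH2:1]>>O=[N+]([O-])[C@@H:3]1[CH2:1][C@@H:9]2CCCC[C@@H:4]2[CH:5]=[CH:8]1`. The nitro group sits on C3, with nitrogen formally positive and one oxygen formally negative. C3 is doubly bonded to C8, C8 is singly bonded to C5, and C5 is doubly bonded to C4. So C3, C8, C5 and C4 are four consecutive carbons, each with one hydrogen, and the nitro group stands at one end of that run. C4, at the other end, carries a tether of four methylene groups. The tether ends at C9, which is doubly bonded to the methylene end C1.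

As drawn, from left to right, this step is an intramolecular Diels-Alder reaction.

Two bonds form: C4-C9 and C3-C1. C4-C9 closes a ring through the tether, and C3-C1 closes a second ring, with the nitro group on C3. Both rings of the product `O=[N+]([O-])[C@H:3]1[CH:8]=[CH:5][C@H:4]2CCCC[C@H:9]2[CH2:1]1` have six atoms, and they share one bond. C5-C8 rises to a double bond, while C4-C5 drops to a single bond, C8-C3 drops to a single bond and C9-C1 drops to a single bond.

The drawing stops there, and the path needs the calculation. The setting, unless another is named: electronic energy, B3LYP-D3(BJ)/def2-SVP, the gas phase, with a barrier measured from the minimum at the reactant end of the path. By bond order is meant the Wiberg bond order in the IAO basis, by charge the IAO charge.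

Now take the atom pairs C4 with C9 and C3 with C1 on the calculated path: once 3% of the stretch of the path in which the bonds change lies behind, the electronic energy at B3LYP-D3(BJ)/def2-SVP in the gas phase has come to 5.2 kcal/mol above the minimum at the reactant end of the path; C4-C9 measures 2.72 Å (bond order 0.06), C3-C1 measures 2.72 Å (0.06).

Where does the transition state lie? 46% of the stretch of the path in which the bonds change lies before the transition state. At that point, look again at C4 with C9 and C3 with C1: once 46% of the stretch of the path in which the bonds change lies behind, the electronic energy at B3LYP-D3(BJ)/def2-SVP in the gas phase has come to 12.5 kcal/mol above the minimum at the reactant end of the path; C4-C9 measures 2.28 Å (bond order 0.33), C3-C1 measures 2.27 Å (0.32).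

As a height, the calculated step has a barrier of 12.5 kcal/mol above the minimum at the reactant end of the path, in electronic energy at B3LYP-D3(BJ)/def2-SVP in the gas phase. Beside it stands a barrier of 17.5 kcal/mol above the minimum at the reactant end of the path, in electronic energy at ωB97M-V/def2-TZVP//B3LYP-D3(BJ)/def2-SVP in the gas phase.

How far have C4-C9 and C3-C1 changed in bond order at that saddle point? At the transition state the two forming bonds stand, on average, at 33% of their change in bond order; under 40% counts as early and over 60% as late, so it is early; the per cent of the stretch measures something else, the place on the way.

Do C4-C9 and C3-C1 change together or one after the other? Along the path C4-C9 and C3-C1 change together. C4-C9 and C3-C1 are about equally far along at the transition state. For the two forming bonds, C4-C9 is half changed at 56% of the stretch of the path in which the bonds change, and C3-C1 is half changed at 57% of that stretch. The path has a single stage.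

The path goes on beyond the point at 46% of the stretch of the path in which the bonds change: the energy there is still 52.6 kcal/mol above the minimum at the product end of the path. For the whole step, the calculation has a -40.1 kcal/mol reaction energy between the minima at the two ends of the path, in electronic energy at B3LYP-D3(BJ)/def2-SVP in the gas phase.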